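What has to be made and broken in `c1cc([C@H:7]2[CH:2]=[CH:6][CH2:4][N:1]=[N:5]2)co1>>c1cc(/[CH:7]=[CH:2]/[CH:6]=[CH2:4])co1.[N:5]#[N:1]`, and what stands on each side?

C7-N5 and C4-N1 have to break. The step drawn here, read from left to right, is a retro-Diels-Alder loss of dinitrogen from a 3,6-dihydropyridazine to a diene.

The reactant, `[CH:6]1=[CH:2][C@H:7](c2ccoc2)[N:5]=[N:1][CH2:4]1`, is a six-membered ring running C7, C2, C6, C4, N1, N5 and back to C7. It holds two double bonds, C2-C6 between carbons and N1-N5 between the nitrogens. C7 is a stereocentre: besides N5 and C2 it carries one hydrogen and a furan ring, bound through a ring carbon that is not adjacent to the ring oxygen. C4 is a methylene group bonded to N1 and C6, and C2 and C6 carry one hydrogen each.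

On the product side stand two molecules. One is `[CH2:4]=[CH:6]/[CH:2]=[CH:7]/c1ccoc1`, an open chain of the four carbons C7, C2, C6 and C4, with the furan ring on C7 and a methylene end at C4. The other is dinitrogen, `[N:5]#[N:1]`, made of N1 and N5. No atom pair is newly joined. C7-C2 rises to a double bond, drawn trans, with the furan ring and C6 on opposite sides. C6-C4 rises to a double bond, C2-C6 drops to a single bond, and N1-N5 is a triple bond in the product. C7 is no stereocentre there.

Both levels are run on one set of geometries, from B3LYP-D3(BJ)/def2-SVP; the comparison is of electronic energies in the gas phase; reaction energies are differences between the separate, relaxed molecules of the two sides. At M06-2X/def2-TZVP this step's reaction energy is -44.0 kcal/mol; at ωB97M-V/def2-TZVP it is -42.2 kcal/mol: the reaction energy shifts by +1.8 kcal/mol. For this class (345 counted steps), shifts run from +0.6 kcal/mol to +1.8 kcal/mol in eight cases of ten, with a median of +1.1 kcal/mol; this step, one of those counted, lies at the upper end of that span. For a further step of this class, add 1.1 kcal/mol to the value at M06-2X/def2-TZVP, and the result estimates its reaction energy at ωB97M-V/def2-TZVP; the margin is 0.7 kcal/mol (how far the span above reaches from its median); what the margin covers is the shift's spread among the counted steps, not the error of either level. This step by the rule: -44.0 kcal/mol plus 1.1 kcal/mol comes to -42.9 kcal/mol; the value computed at ωB97M-V/def2-TZVP is -42.2 kcal/mol, a gap of 0.7 kcal/mol, inside the margin.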